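Two bonds have to be made in `CC(C)/[CH:6]=[S+:8]/[O-:7].FC(F)(F)[C:5]#[CH:2]>>CC(C)[C@H:6]1[S:8][O:7][CH:2]=[C:5]1C(F)(F)F`: C6-C5 and O7-C2. The step drawn here, read from left to right, is a 1,3-dipolar cycloaddition of a sulfine (a thiocarbonyl oxide) to an alkyne.

Now take the molecules one at a time. What is the sulfine `CC(C)/[CH:6]=[S+:8]/[O-:7]`? It is a chain of three atoms, C6, S8 and O7, with a double bond from C6 to S8 and a single bond from S8 to O7. Two of these atoms carry formal charges: plus on S8, minus on O7. The ends of the chain are C6 and O7, and those are the two atoms that take up new bonds. What does C6 bear? One hydrogen and an isopropyl group, whose branching carbon is bonded directly to C6. S8 and O7 bear no further group.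

And the alkyne `[CH:2]#[C:5]C(F)(F)F`? Its triple bond joins C5 and C2. C2 bears one hydrogen. C5 bears the trifluoromethyl group, with its three fluorines on the carbon next to C5.

Which end of the chain meets which end of the alkyne? Read the labels: C6 bonds to C5, and O7 bonds to C2. You therefore join the carbon with the isopropyl group to the carbon with the trifluoromethyl group, while the oxygen goes to the carbon with the hydrogen.

Now look at the product `CC(C)[C@H:6]1[S:8][O:7][CH:2]=[C:5]1C(F)(F)F`. It has a ring of five atoms, and going round it you meet C6, S8, O7, C2 and C5 in that order. What has become of the old bonds? C6-S8 drops to a single bond. C5-C2 drops to a double bond, and that double bond now lies in the ring. S8-O7 is drawn as a single bond on both sides of the arrow. The formal charges on S8 and O7 are gone from the drawing.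

What do the substituents look like in the ring? C6 now bears four different neighbours, namely its hydrogen, the isopropyl group, S8 and C5, and it is drawn with a defined configuration. C5 keeps the trifluoromethyl group, and C2 keeps its hydrogen beside the new bond to O7. At the saddle point the reacting atoms form a ring of five atoms.

A bond's progress is the share made of its change in Wiberg bond order from end to end of the path; the energies, electronic, in the gas phase, at B3LYP-D3(BJ)/def2-SVP, count from the complex of the two partners. 13.9 kcal/mol up to the saddle point, -66.5 kcal/mol from end to end of the path. The saddle point has C6-C5 at 2.35 Å (bond order 0.28) and O7-C2 at 2.03 Å (bond order 0.35). At the saddle point the two forming bonds have come 29% of their way on the mean; its class, 405 steps computed alike, has a median of 30%, with eight of ten from 28% to 31%: this step lies at the lower edge of that span. Cut in two at their median reaction energy, -57.5 kcal/mol, these steps part so: the more downhill half has its saddle points at a median of 29%, the other half at 30%: in this class the two halves do not part clearly; this step is of the more downhill half. Three classes, computed alike and ordered by their median reaction energies, each with that median and, behind it, the median of how far the bonds have come at its saddle points: this step's own class, 405 steps: -57.5 kcal/mol, 30%; 120 steps of the kind a propargyl Claisen-type [3,3]-sigmatropic rearrangement to an allene: -24.9 kcal/mol, 38%; 34 steps of the kind a [2+2] cycloreversion of a beta-lactam to an alkene and an isocyanate: +13.8 kcal/mol, 66%. The def2-SVP basis is too small for the bonds of oxidised sulfur. On the same geometries the more reliable ωB97M-V/def2-TZVP gives this step a barrier of 21.5 kcal/mol and a reaction energy of -56.0 kcal/mol. At ωB97M-V/def2-TZVP the median reaction energy for this step's class would be about -50 kcal/mol in place of -57.5 kcal/mol.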